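`C[C:9](C)=[CH2:7].FC(F)(F)[C:8](=[O:4])[O:2][OH:3]`

What does exchanging one methyl group on C9 for a cyano group do to the transfer of oxygen from `O=C(OO)C(F)(F)F` to the double bond?

The single change is on C9. The alkene `[CH2:7]=[C:9](C)C` carries two methyl groups there, and `[CH2:7]=[C:9](C)C#N` carries one methyl group and one cyano group; the peracid and the methylene end of the double bond, C7, stay as they are. The cyano member runs as `C[C:9](C#N)=[CH2:7].FC(F)(F)[C:8](=[O:4])[O:2][OH:3]>>C[C@@:9]1(C#N)[CH2:7][O:3]1.FC(F)(F)[C:8]([OH:4])=[O:2]`, and the methyl member carries the same labels on its reacting atoms. The varied group therefore sits directly on a reacting atom. C9-O3 forms at the carbon that bears it, C7-O3 forms at the other end, and C7-C9 drops to a single bond. In the same step O3-H3 breaks, H3-O4 forms, O3-O2 breaks, C8-O2 rises to a double bond and C8-O4 drops to a single bond. The product `C[C@@]1(C#N)CO1` is a three-membered ring.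

The open questions are these. How high is the barrier with each group on C9? Does the new group touch only C9-O3, the bond on its own carbon, or does C7-O3 at the other end differ as well? Where does each member end?

For the energies, unless something else is named, an energy here is an electronic energy at ωB97M-V/def2-TZVP on geometries from B3LYP-D3(BJ)/def2-SVP in the gas phase, and a barrier is counted from the separated molecules. In the calculation, going from the methyl member to the cyano member raises the barrier in electronic energy above the separated molecules at ωB97M-V/def2-TZVP//B3LYP-D3(BJ)/def2-SVP in the gas phase by 9.0 kcal/mol, from 14.7 kcal/mol to 23.7 kcal/mol.

Now the two transition states, taken bond by bond. Here, by bond order is meant the Wiberg bond order in the IAO basis, by charge the IAO charge, at B3LYP-D3(BJ)/def2-SVP. The transition state is early in both members.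

The change sits on C9, and the bond to look at there is C9-O3. The two members are about the same in the share of its change in bond order that C9-O3 has made, the share of its change in bond order that H3-O4 has made, the share of its change in bond order that O3-H3 has made, the share of its change in bond order that O3-O2 has made, the charge on O3, the charge on H3, the charge on O2 and the charge on O4, all at the transition state.

The next bond to ask about is C7-O3, at the methylene end. In the optimised structures, the share of its change in bond order that C7-O3 has made at the transition state of the methyl member, 30%, is smaller than that at the transition state of the cyano member, 42%. Within the cyano member, at the transition state of the cyano member, C9-O3 is less advanced than C7-O3, and at the transition state of the cyano member, O3-O2 and C7-O3 are about equally far along. Within the methyl member, C7-O3 is further along than O3-H3 at the transition state of the methyl member, and at the transition state of the methyl member, C9-O3 is further along than O3-H3.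

H3 moves between O3 and O4 in the same step. At the transition state of the cyano member, H3-O4 and O3-H3 are about equally far along, and at the transition state of the methyl member, H3-O4 is less advanced than O3-O2.

What charge do the two alkene carbons carry at these saddle points? The charge on C9 at the transition state of the cyano member, 0.06 e, is more negative than that at the transition state of the methyl member, 0.14 e, and the charge on C7 at the transition state of the cyano member, -0.15 e, is more positive than that at the transition state of the methyl member, -0.22 e.

Both members end in a ring and `O=C(O)C(F)(F)F`. At the end of the step, the reaction energy in electronic energy between the separate, relaxed molecules of the two sides at ωB97M-V/def2-TZVP//B3LYP-D3(BJ)/def2-SVP in the gas phase for the methyl member, -54.4 kcal/mol, is lower than that for the cyano member, -49.6 kcal/mol. The same calculation adds that the barrier in electronic energy above the separated molecules at B3LYP-D3(BJ)/def2-SVP in the gas phase for the methyl member, 4.7 kcal/mol, is lower than that for the cyano member, 11.4 kcal/mol.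

Does the progress of C7-O3 at the transition state go along with the barrier in this pair?

In this pair the lower barrier in electronic energy above the separated molecules at ωB97M-V/def2-TZVP//B3LYP-D3(BJ)/def2-SVP in the gas phase goes with the smaller share of its change in bond order that C7-O3 has made at the transition state.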